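On one set of optimised structures, how high is the barrier of this step at each available level, and how far does each value lie from that of the geometry's own level?

The reaction as drawn is `FC(F)(F)[C:2]([O:4][C@@H:3](c1cccc(Cl)c1)[CH:9]=[CH2:5])=[NH:7]>>FC(F)(F)[C:2](=[O:4])[NH:7][CH2:5]/[CH:9]=[CH:3]\c1cccc(Cl)c1`. On the left, C2 carries the trifluoromethyl group, a double bond to N7 and a single bond to O4. N7 bears one hydrogen. O4 leads on to C3, which carries one hydrogen, a chlorinated phenyl ring and C9, and C9 is double-bonded to the methylene end C5. So the chain N7, C2, O4, C3, C9, C5 runs from the nitrogen to the terminal carbon, and these two end atoms are the ones that must join. N7-C5 forms and O4-C3 breaks. C2-O4 rises to a double bond and C3-C9 rises to a double bond, while N7-C2 drops to a single bond and C9-C5 drops to a single bond. The trifluoromethyl group stays on C2 and the chlorinated ring stays on C3. As drawn, from left to right, this step is a [3,3]-sigmatropic rearrangement of an allylic imidate to an amide (the Overman type). At the saddle point these six atoms form the ring of the reacting atoms, in the chair shape.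

The saddle point and the minima on both sides were optimised at B3LYP-D3(BJ)/def2-SVP; every other level here is a single point on those geometries. How high does the saddle point stand above the reactant, and where does the product lie? The setting, unless another is named: electronic energy, B3LYP-D3(BJ)/def2-SVP, the gas phase, with a barrier measured from the reactant at its lowest located minimum. The calculation gives a barrier that comes to 29.6 kcal/mol above the reactant at its lowest located minimum, in electronic energy at B3LYP-D3(BJ)/def2-SVP in the gas phase. For the whole step it gives a reaction energy of -21.5 kcal/mol between the reactant and the product, each at its lowest located minimum, in electronic energy at B3LYP-D3(BJ)/def2-SVP in the gas phase.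

What becomes of these two numbers when only the basis set changes? B3LYP-D3(BJ)/def2-TZVP is that case. On those geometries it yields a barrier that comes to 28.7 kcal/mol above the reactant at its lowest located minimum, in electronic energy at B3LYP-D3(BJ)/def2-TZVP//B3LYP-D3(BJ)/def2-SVP in the gas phase. Beside it stands a reaction energy of -19.3 kcal/mol between the reactant and the product, each at its lowest located minimum, in electronic energy at B3LYP-D3(BJ)/def2-TZVP//B3LYP-D3(BJ)/def2-SVP in the gas phase. In electronic energy in the gas phase, the change from B3LYP-D3(BJ)/def2-SVP to B3LYP-D3(BJ)/def2-TZVP//B3LYP-D3(BJ)/def2-SVP moves the barrier, counted from the reactant at its lowest located minimum, by 0.9 kcal/mol: the two values count as about the same.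

What of a level whose name differs in the dispersion term as well as in the basis set? B3LYP/6-31G(d) is such a level. On the same geometries it gives a barrier that comes to 32.3 kcal/mol above the reactant at its lowest located minimum, in electronic energy at B3LYP/6-31G(d)//B3LYP-D3(BJ)/def2-SVP in the gas phase. With it goes a reaction energy of -16.6 kcal/mol between the reactant and the product, each at its lowest located minimum, in electronic energy at B3LYP/6-31G(d)//B3LYP-D3(BJ)/def2-SVP in the gas phase. In electronic energy in the gas phase, the change from B3LYP-D3(BJ)/def2-SVP to B3LYP/6-31G(d)//B3LYP-D3(BJ)/def2-SVP raises the barrier, counted from the reactant at its lowest located minimum, by 2.7 kcal/mol.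

And what of another functional on the basis set of the geometry's level? ωB97X-D/def2-SVP is that case. On those geometries it yields a barrier that comes to 37.5 kcal/mol above the reactant at its lowest located minimum, in electronic energy at ωB97X-D/def2-SVP//B3LYP-D3(BJ)/def2-SVP in the gas phase. Beside it stands a reaction energy of -22.3 kcal/mol between the reactant and the product, each at its lowest located minimum, in electronic energy at ωB97X-D/def2-SVP//B3LYP-D3(BJ)/def2-SVP in the gas phase. In electronic energy in the gas phase, the change from B3LYP-D3(BJ)/def2-SVP to ωB97X-D/def2-SVP//B3LYP-D3(BJ)/def2-SVP raises the barrier, counted from the reactant at its lowest located minimum, by 7.9 kcal/mol. Outside that comparison, ωB97M-V/def2-TZVP, which benchmarks usually find more accurate, gives this step a barrier of 36.1 kcal/mol on the same geometries. For steps much like this one ωB97M-V/def2-TZVP puts the reaction energy about 3 kcal/mol higher than B3LYP-D3(BJ)/def2-TZVP does, which would make it about -16 kcal/mol for this step, though there ωB97M-V is not clearly the better level.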